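On seeing the structures, the forecaster thought of a single bond being laid across a double bond in one motion. Partner A is `O=[CH:7][NH:5]O`, which bears N5 and C7, and partner B is `C/[CH:6]=[CH:9]/C`, which bears C6 and C9. As drawn, C9-C7 forms, C6-N5 forms and N5-C7 breaks, and the four labelled atoms close a ring of four at the transition state.

What did that suggest for the climb? The forecaster reasoned that a ring of this kind would offer no cyclic stabilisation of its electrons. It reasoned that the orbitals of the breaking bond and of the alkene would be poorly aligned. The forecaster argued that the nitrogen lone pair, spread into the carbonyl group, would have to be given up before the amide bond could break. The substituents were expected to help hardly at all: the forecaster judged that the hydroxyl group would make the nitrogen a poorer nucleophile and that the formyl carbon would be only a weak electrophile toward an alkene with nothing to activate it. A very high barrier was therefore expected.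

What of the geometry? The forecaster reasoned that the new carbon-carbon bond should be advanced yet incomplete, since bond making would have to pay for the lost delocalisation. The amide bond was expected to be stretched well beyond its normal length. The forecaster thought that the position would lean toward the product side, but it reasoned that the four-centre symmetry should keep it near the middle, and the guess was central.

Now to what has to be known, beginning with the distances. How close have the two carbon atoms come? The optimised saddle point has C9-C7 at 1.84 Å at the transition state, on the way to C9-C7 at 1.52 Å at the product end of the path. On this distance, the blind forecast of 2.10 Å for C9-C7 at the transition state is 0.26 Å longer than the calculated value. How much has the amide bond given way? It starts as N5-C7 at 1.36 Å at the reactant end of the path, and the saddle point shows N5-C7 at 1.53 Å at the transition state. The forecast of 1.90 Å for N5-C7 is 0.37 Å longer than the calculated value. The remaining contact is C6-N5 at 2.09 Å.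

Lengths alone do not say how far a bond has changed, and a definition is needed: by bond order is meant the Wiberg bond order in the IAO basis, by charge the IAO charge. By that measure C9-C7 has made 56% of its change in bond order at the transition state, while C6-N5 has made 32% of its change in bond order. For the breaking bond, N5-C7 has made 33% of its change in bond order, and the three forming and breaking bonds have made 41% of their change in bond order on average. Where on the path does that leave the saddle point? The blind forecast that the transition state would be central holds: the saddle point is central.

The last question is how high the climb is, and it needs a convention: what follows is electronic energy at B3LYP-D3(BJ)/def2-SVP in the gas phase wherever nothing else is named, with each barrier counted from the complex of the two partners. The calculation finds a 45.2 kcal/mol barrier in electronic energy above the complex of the two partners at B3LYP-D3(BJ)/def2-SVP in the gas phase. As to the height, the blind forecast of 58.0 kcal/mol for the barrier in electronic energy above the complex of the two partners at B3LYP-D3(BJ)/def2-SVP in the gas phase lies 12.8 kcal/mol over the calculated value.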